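Two bonds to make in `O=S(=O)(c1ccccc1)[CH:1]=[N+:2]=[N-:5].C/[CH:4]=[CH:8]\C=O>>C[C@H:4]1[C@H:1](S(=O)(=O)c2ccccc2)[N:2]=[N:5][C@H:8]1C=O`: C1-C4 and N5-C8. On the breaking side, C1-N2 drops to a single bond, and C4-C8 drops to a single bond. Reading the atoms off the drawing: C1 is the diazo carbon, carrying one hydrogen and the phenylsulfonyl group, and it is bonded to N2, which holds the formal positive charge. N5 is the terminal nitrogen, with the formal negative charge. On the other molecule, C4 carries the methyl group and C8 carries the aldehyde group, and these two groups stand cis across C4-C8 as drawn. The product has a five-membered ring made of C1, N2, N5, C8 and C4, with a double bond between N2 and N5, and the formal charges are gone. C1, C4 and C8 are all stereocentres in the drawn product.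

The step drawn here, read from left to right, is a 1,3-dipolar cycloaddition of a diazo compound to an alkene.

Two conventions for the numbers below. For energies, energies are given in electronic energy at B3LYP-D3(BJ)/def2-SVP in the gas phase, unless something else is named, and a barrier is counted from the complex of the two partners. For bonds, by bond order is meant the Wiberg bond order in the IAO basis.

On the climb, how long are C1-C4 and N5-C8 at a given point, and where does the energy stand there? 23% into the stretch of the path in which the bonds change, the electronic energy at B3LYP-D3(BJ)/def2-SVP in the gas phase stands at 13.9 kcal/mol above the complex of the two partners; C1-C4 is 2.32 Å long (bond order 0.22), N5-C8 is 2.52 Å long (0.12).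

Where does the transition state lie? The transition state comes at 36% of the stretch of the path in which the bonds change, and judged by how far the bond changes have come, the transition state is early.

How high does it stand? The calculation finds a 15.9 kcal/mol barrier in electronic energy above the complex of the two partners at B3LYP-D3(BJ)/def2-SVP in the gas phase. Beside it stands an 18.8 kcal/mol barrier in electronic energy above the complex of the two partners at ωB97M-V/def2-TZVP//B3LYP-D3(BJ)/def2-SVP in the gas phase.

At the transition state the reacting atoms form a ring of five atoms, and the arrangement is s-cis: the oxygen of the carbonyl group on C8 lies on the same side of its bond to C8 as the double bond C4-C8. Along the path the bonds change in one stage.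

At a point beyond the transition state, how long are C1-C4 and N5-C8, and where does the energy stand? 75% into the stretch of the path in which the bonds change, the electronic energy at B3LYP-D3(BJ)/def2-SVP in the gas phase stands at 2.8 kcal/mol below the complex of the two partners; C1-C4 is 1.62 Å long (bond order 0.91), N5-C8 is 2.00 Å long (0.64). At 75% of that stretch the path is not yet at its end: the energy there lies 20.0 kcal/mol above the minimum at the product end of the path. The step as a whole has a -22.8 kcal/mol reaction energy in electronic energy between the minima at the two ends of the path at B3LYP-D3(BJ)/def2-SVP in the gas phase. On the same geometries the more reliable ωB97M-V/def2-TZVP gives this step a reaction energy of -30.0 kcal/mol.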